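For the step below, how high is the barrier, and how far does that number differ from one level of theory to another?

In the reactant `N/[N:7]=[CH:4]\N[CH2:9][CH:1]=[O:3]`, C1 is an aldehyde carbon that carries H1 and O3, and its neighbour C9 is a methylene group. C9 is linked to C4 through a nitrogen bearing one hydrogen, and C4 is double-bonded to N7, which bears an amino group. The step as drawn is `N/[N:7]=[CH:4]\N[CH2:9][CH:1]=[O:3]>>[O+:3]#[C-:1].N[NH:7][CH:4]1N[CH2:9]1`. The products are `[C-]#[O+]` and `N[NH:7][CH:4]1[CH2:9]N1`, and the three-membered ring of the second holds C4, C9 and the nitrogen between them.

Reading across the arrow, N7-H1 and C9-C4 form, while C1-H1 and C9-C1 break. C4-N7 drops to a single bond. C1-O3 is drawn double on the left and triple on the right.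

The saddle point and the minima on both sides were optimised at B3LYP-D3(BJ)/def2-SVP in gas phase, and every other level is a single point on those geometries. In the calculation, five of the six named atoms form a ring at the saddle point, and a bond that changes lies outside it. What barrier does the geometry's own level give, and what do the single points give? Barriers are counted from the minimum at the reactant end of the path; unless something else is named they are given in electronic energy, in the gas phase, at B3LYP-D3(BJ)/def2-SVP. The calculation finds a barrier in electronic energy above the minimum at the reactant end of the path at B3LYP-D3(BJ)/def2-SVP in the gas phase that comes to 79.2 kcal/mol. The first single point brings a barrier in electronic energy above the minimum at the reactant end of the path at B3LYP/def2-SVP//B3LYP-D3(BJ)/def2-SVP in the gas phase that comes to 80.9 kcal/mol. The second, with another basis set as well, brings a barrier in electronic energy above the minimum at the reactant end of the path at M06-2X/def2-TZVP//B3LYP-D3(BJ)/def2-SVP in the gas phase that comes to 79.1 kcal/mol.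

Now the reaction energies, taken in the same order of levels. The geometry's own level yields a 30.2 kcal/mol reaction energy in electronic energy between the minima at the two ends of the path at B3LYP-D3(BJ)/def2-SVP in the gas phase. The first single point returns a 30.7 kcal/mol reaction energy in electronic energy between the minima at the two ends of the path at B3LYP/def2-SVP//B3LYP-D3(BJ)/def2-SVP in the gas phase. The second returns a 19.7 kcal/mol reaction energy in electronic energy between the minima at the two ends of the path at M06-2X/def2-TZVP//B3LYP-D3(BJ)/def2-SVP in the gas phase.

How far does each single point stand from the geometry's own level for the barrier? Going from B3LYP-D3(BJ)/def2-SVP to B3LYP/def2-SVP//B3LYP-D3(BJ)/def2-SVP, in electronic energy in the gas phase, raises the barrier, counted from the minimum at the reactant end of the path, by 1.7 kcal/mol. For the second single point, going from B3LYP-D3(BJ)/def2-SVP to M06-2X/def2-TZVP//B3LYP-D3(BJ)/def2-SVP, in electronic energy in the gas phase, moves the barrier, counted from the minimum at the reactant end of the path, by 0.1 kcal/mol, which counts as about the same.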